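Two bonds have to form and one has to break in `N#C[C:5]#[C:9][CH2:7][B:3]1OCCO1.COC[CH:2]=[O:8]>>COC[C@H:2]([C:5](C#N)=[C:9]=[CH2:7])[O:8][B:3]1OCCO1`: C5-C2 forms, B3-O8 forms, C7-B3 breaks. I read the pieces off the drawing. B3 is part of a ring of five atoms, is bonded to two ring oxygens and carries C7. C7 is a methylene end joined to C9. C9 is triple-bonded to C5, and C5 carries the cyano group. On the other partner, C2 is double-bonded to O8 and carries the methoxymethyl group.

The step drawn here, read from left to right, is a propargylboration of an aldehyde, in which the far end of the triple bond takes the carbonyl carbon over a ring of six. O8-C2 drops to a single bond. C9-C7 rises to a double bond. C5-C9 starts as a triple bond and is drawn as a double bond in the product.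

Now the geometries. The saddle point and the minima on both sides are optimised at B3LYP-D3(BJ)/def2-SVP, and every other level is a single point on those geometries. Two questions stay open for me. How high is the saddle point? How far does that number differ from level to level?

Unless something else is named, an energy here is an electronic energy at B3LYP-D3(BJ)/def2-SVP in the gas phase and a barrier is counted from the separated molecules. At the geometry's own level the calculation gives a barrier of 2.3 kcal/mol above the separated molecules, in electronic energy at B3LYP-D3(BJ)/def2-SVP in the gas phase.

I take the other levels one by one. My next level is B3LYP/6-31G(d). It yields a barrier of 10.6 kcal/mol above the separated molecules, in electronic energy at B3LYP/6-31G(d)//B3LYP-D3(BJ)/def2-SVP in the gas phase. What about B3LYP-D3(BJ)/6-31G(d)? The climb there comes out as a barrier of 1.6 kcal/mol above the separated molecules, in electronic energy at B3LYP-D3(BJ)/6-31G(d)//B3LYP-D3(BJ)/def2-SVP in the gas phase. Counted from the complex, I have a barrier of 11.1 kcal/mol above the complex of the two partners, in electronic energy at B3LYP-D3(BJ)/6-31G(d)//B3LYP-D3(BJ)/def2-SVP in the gas phase. One caution: in a basis of this size each partner borrows the other's basis functions once the two are close, which lowers the complex and the transition state by a few kcal/mol against the separated molecules (basis-set superposition).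

I move on. Next on my list is M06-2X/6-311+G(d,p). That single point has a barrier of 5.6 kcal/mol above the separated molecules, in electronic energy at M06-2X/6-311+G(d,p)//B3LYP-D3(BJ)/def2-SVP in the gas phase. For the last single point I write down a barrier of 6.6 kcal/mol above the separated molecules, in electronic energy at ωB97X-D/def2-SVP//B3LYP-D3(BJ)/def2-SVP in the gas phase.

Now the other end of the step, the product against the starting molecules. I keep the same order of levels. From the geometry's own level I get a reaction energy of -43.5 kcal/mol between the separate, relaxed molecules of the two sides, in electronic energy at B3LYP-D3(BJ)/def2-SVP in the gas phase. The next single point brings a reaction energy of -36.1 kcal/mol between the separate, relaxed molecules of the two sides, in electronic energy at B3LYP/6-31G(d)//B3LYP-D3(BJ)/def2-SVP in the gas phase. I note a reaction energy of -43.4 kcal/mol between the separate, relaxed molecules of the two sides, in electronic energy at B3LYP-D3(BJ)/6-31G(d)//B3LYP-D3(BJ)/def2-SVP in the gas phase beside it. For the third single point I have a reaction energy of -42.8 kcal/mol between the separate, relaxed molecules of the two sides, in electronic energy at M06-2X/6-311+G(d,p)//B3LYP-D3(BJ)/def2-SVP in the gas phase. The last one leaves me with a reaction energy of -44.5 kcal/mol between the separate, relaxed molecules of the two sides, in electronic energy at ωB97X-D/def2-SVP//B3LYP-D3(BJ)/def2-SVP in the gas phase.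

Back to the saddle point. I now set each barrier against the geometry's own level, in the order I used. Set against B3LYP-D3(BJ)/def2-SVP, B3LYP/6-31G(d)//B3LYP-D3(BJ)/def2-SVP raises the barrier, counted from the separated molecules, by 8.3 kcal/mol; both barriers are in electronic energy in the gas phase. I take the second single point. Set against B3LYP-D3(BJ)/def2-SVP, B3LYP-D3(BJ)/6-31G(d)//B3LYP-D3(BJ)/def2-SVP moves the barrier, counted from the separated molecules, by 0.7 kcal/mol: the two values count as about the same; both barriers are in electronic energy in the gas phase. I turn to the third. Set against B3LYP-D3(BJ)/def2-SVP, M06-2X/6-311+G(d,p)//B3LYP-D3(BJ)/def2-SVP raises the barrier, counted from the separated molecules, by 3.3 kcal/mol; both barriers are in electronic energy in the gas phase. One level remains. Set against B3LYP-D3(BJ)/def2-SVP, ωB97X-D/def2-SVP//B3LYP-D3(BJ)/def2-SVP raises the barrier, counted from the separated molecules, by 4.3 kcal/mol; both barriers are in electronic energy in the gas phase.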